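An amino group on a carbon that also bears a second amino group and an imine group, and an imine carbon with a carboxamide group beside it: these are the sites that meet in `N=[C:2](N)[NH2:1].[H]/[N:3]=[CH:9]/C(N)=O>>[H]/N=[C:2](/N)[NH:3][CH:9](C(N)=O)[NH2:1]`.

In this step, as in every member of its class, two carbon-nitrogen bonds form, a carbon-nitrogen bond breaks and a carbon-nitrogen double bond becomes a single bond; the members are steps that start from two molecules, all from a public data set and recomputed here. Membership goes by the changing bonds and by which of them share an atom, not by what else the molecules bear; the largest member has 10 non-hydrogen atoms.

Which atoms bear these groups? In guanidine, C2 is the central carbon and N1 is one of its amino nitrogens. In the other molecule, N3 is the imine nitrogen, with one hydrogen on it, and C9 is the imine carbon, with one hydrogen and the carboxamide carbon on it.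

Which bonds change between these atoms? C9-N1 forms and N3-C2 forms. C2-N1 breaks, and C9-N3 drops to a single bond. At the saddle point C2, N1, C9 and N3 form a ring of four atoms.

What is new in the product, `[H]/N=[C:2](/N)[NH:3][CH:9]([NH2:1])C(N)=O`? C2 bears N3 in place of N1. N3, with its one hydrogen, now links C2 and C9 through single bonds, and C9 is a saturated carbon that bears N1 as an amino group.

One level throughout, B3LYP-D3(BJ)/def2-SVP, gas phase, geometries and harmonic frequencies included; in this class two molecules meet at the saddle point; each barrier is taken from the separated molecules. The energy that vibrations keep at absolute zero, the zero-point energy, differs between starting point and saddle point: that difference is added to the electronic barrier. With zero-point energy the barrier of this step reads 41.7 kcal/mol, in electronic energy 40.2 kcal/mol: they differ by the correction, +1.5 kcal/mol. Among 102 steps of this class the correction runs from +0.1 kcal/mol to +1.9 kcal/mol in four cases of five, with +1.2 kcal/mol as its median; the step told here lies inside that range. With only the electronic barrier of a further step in hand: add 1.2 kcal/mol, keep 1.1 kcal/mol as margin; at least four of five counted steps lay inside. Here: 40.2 kcal/mol plus 1.2 kcal/mol makes 41.4 kcal/mol, against 41.7 kcal/mol computed: 0.3 kcal/mol apart, inside the margin.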